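`C[Si](C)(C)O[C:7](=[CH2:1])[N-:2][N+:6]#[C:4]C`

Start with the groups on the atoms that react. C7 carries a trimethylsilyloxy group and is double-bonded to C1, a methylene end with two hydrogens. C7 is also bonded to N2, drawn with a negative charge, and N2 is bonded to N6, drawn with a positive charge. N6 is triple-bonded to C4, and C4 carries a methyl group. So the open chain runs C1, C7, N2, N6, C4, with a carbon atom at each of its two ends.

The step as drawn is `C[Si](C)(C)O[C:7](=[CH2:1])[N-:2][N+:6]#[C:4]C>>C[Si](C)(C)O[C:7]1=[N:2][N:6]=[C:4](C)[CH2:1]1`. As drawn, from left to right, this step is a 1,5-electrocyclisation of an N-vinyl nitrile imine.

One molecule goes in and one comes out, with the same atoms. The molecule on the right has a five-membered ring and carries no drawn charges. C4-C1 forms and closes that ring. C7-C1 drops to a single bond and N2-C7 rises to a double bond. C4-N6 is drawn triple on the left and double on the right. The trimethylsilyloxy group stays on C7, the methyl group stays on C4, and C1 keeps its two hydrogens.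

For anyone planning to make this ring, three things are open: where on the path the transition state stands, how far the bond change has come there, and how high the climb is.

For the numbers, energies are given in electronic energy at B3LYP-D3(BJ)/def2-SVP in the gas phase, unless something else is named, and a barrier is counted from the minimum at the reactant end of the path. For the bonds, charges are IAO charges and bond orders are Wiberg bond orders in the IAO basis.

Where does the transition state lie? The transition state lies at 26% of the stretch of the path in which the bonds change. The bond to watch is C4-C1, the new one, and in the calculation at 24% of the stretch of the path in which the bonds change the electronic energy at B3LYP-D3(BJ)/def2-SVP in the gas phase is 15.0 kcal/mol above the minimum at the reactant end of the path, with C4-C1 at 2.49 Å (bond order 0.28). The path has a single stage.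

How far has the bond change come at the transition state? Judged by how far the bond change has come at the transition state, 24% (under 40% early, over 60% late), the transition state is early; the per cent of the stretch says where it lies on the way, which is another measure.

How high is the climb? The calculation gives a barrier of 15.0 kcal/mol in electronic energy above the minimum at the reactant end of the path at B3LYP-D3(BJ)/def2-SVP in the gas phase, and right beside it stands a barrier of 12.9 kcal/mol in electronic energy above the minimum at the reactant end of the path at ωB97M-V/def2-TZVP//B3LYP-D3(BJ)/def2-SVP in the gas phase.

Then C4-C1 is again the bond to look at: at 77% of the stretch of the path in which the bonds change the electronic energy at B3LYP-D3(BJ)/def2-SVP in the gas phase is 10.8 kcal/mol below the minimum at the reactant end of the path, with C4-C1 at 1.91 Å (bond order 0.84). At 77% of that stretch the path is not yet at its end: the energy there lies 33.0 kcal/mol above the minimum at the product end of the path. The step as a whole has a reaction energy in electronic energy between the minima at the two ends of the path at B3LYP-D3(BJ)/def2-SVP in the gas phase that comes to -43.8 kcal/mol. With the geometries unchanged, a better level, ωB97M-V/def2-TZVP, gives this step a reaction energy of -54.1 kcal/mol.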